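The structure is `C(F)(F)(c1ccc[cH:5][c:4]1[NH:1][C:6](=[O:8])[C@H:3]1c2ccccc2CC[NH:2]1)F`. From the trifluoromethyl group at one end, the walk enters a benzene ring at the carbon bearing that group. The neighbouring ring carbon is C4, flanked on its other side by C5, and C4 carries N1. N1 bears the hydrogen H1 and the carbonyl carbon C6, with O8 doubly bonded to C6. C6 is also bonded to the stereocentre C3, which sits in a six-membered ring holding the amine N2 and fused to a second benzene ring. The moving part is C6-N1, between the aryl nitrogen and the carbonyl carbon. The motion is a turn about the carbon-nitrogen bond of an N-aryl amide. Around this axis, the pair C4 and H1 turns against the pair O8 and C3. Behind both energies and geometries stands OrbMol v2, which is a neural network potential. The drawing leaves several questions open. Which group lies on the side of O8 at each end? How far does C6-N1 stretch along the way? Does N1 stay in one plane with its three neighbours? Do the adjacent bonds stay still? What energy does the turn demand?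

C4 and H1 trade places: C4 is on the side of O8 in the form it leaves, H1 in the form it reaches. At the saddle point the torsion angle O8-C6-N1-H1 comes to 101°; it is about 175° in the form it leaves and about 10° in the form it reaches. The torsion angle O8-C6-N1-C4 runs from about 5° in the form it leaves to -108° in the transition state and to about -155° in the form it reaches. At the transition state C4 and H1 straddle the carbonyl plane and lean away from O8. C6-N1 goes from 1.36 Å in the form it leaves to 1.44 Å in the transition state and to 1.37 Å in the form it reaches. The sum of the three bond angles at N1 reads about 355° at the saddle, against 360° in the form it leaves and 358° in the form it reaches. N1-C4 turns as well on the way. The twist about N1-C4 (zero when flat) is about 20° in the form it leaves, about 20° in the transition state and about 50° in the form it reaches. C6-C3 turns as well on the way. The torsion angle O8-C6-C3-N2 is about -45° in the form it leaves, -2° in the transition structure and about -5° in the form it reaches. The potential approximates ωB97M-V in def2-TZVPD. The energies come last. Numbers mean gas-phase electronic energy, measured from the starting form, if nothing else is said. The path crosses a saddle point 17.6 kcal/mol above the start in electronic energy. A single starting conformer underlies the barrier. The crossing demands 16.8 kcal/mol as the free energy of activation at 298 K (low modes treated after Grimme). The barrier then amounts to 8.7 kcal/mol in electronic energy for the reverse step. The step ends 8.9 kcal/mol above its start in electronic energy. In free energy at 298 K the end lies at 8.9 kcal/mol against the start. Only one of the two ways over the top was followed.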